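Three atoms take part in `COCC1(COC)C[C:5](=[O+:9][O-:6])C1>>COCC1(COC)C[C:5]2(C1)[O:9][O:6]2`: C5, O9 and O6. C5 is a ring carbon flanked by two methylene groups, and it carries no hydrogen. O9 stands on C5 by a double bond and bears the formal positive charge. O6 stands on O9 by a single bond and bears the formal negative charge. Across the ring from C5 stands a quaternary carbon with two methoxymethyl groups.

The step drawn here, read from left to right, is a closure of a carbonyl oxide to a dioxirane.

Reading the two sides against each other, C5-O6 forms. C5-O9 drops to a single bond. The two formal charges are gone on the right, and C5 now bears both oxygens, which remain bonded to each other. The product has a three-membered ring of one carbon and two oxygens, and this ring shares one carbon with the four-membered carbon ring.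

What does it cost to reach the saddle point between these two structures, and does that cost have one single value? An answer has to name what is being counted, and from where. The level is ωB97M-V/def2-TZVP//B3LYP-D3(BJ)/def2-SVP in the gas phase, the energies are given in electronic energy and a barrier is counted from the reactant at its lowest located minimum, unless something else is named. For this step, the calculation finds a 17.0 kcal/mol barrier in electronic energy above the reactant at its lowest located minimum at ωB97M-V/def2-TZVP//B3LYP-D3(BJ)/def2-SVP in the gas phase.

Does the number move when the count starts at the minimum that the path itself reaches on the reactant side? That starting point yields a 16.9 kcal/mol barrier in electronic energy above the minimum at the reactant end of the path at ωB97M-V/def2-TZVP//B3LYP-D3(BJ)/def2-SVP in the gas phase.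

What happens when the structures stay untouched and only the method that prices them is exchanged? With the saddle point and the minima on both sides kept as optimised at B3LYP-D3(BJ)/def2-SVP, the barrier in electronic energy above the reactant at its lowest located minimum in the gas phase comes to 19.3 kcal/mol at B3LYP-D3(BJ)/def2-SVP, 18.4 kcal/mol at B3LYP-D3(BJ)/6-31G(d), 19.5 kcal/mol at M06-2X/def2-TZVP, 19.4 kcal/mol at ωB97X-D/6-311+G(d,p) and 17.0 kcal/mol at ωB97M-V/def2-TZVP.

How far do these values stand from the first of them? Set against B3LYP-D3(BJ)/def2-SVP, B3LYP-D3(BJ)/6-31G(d)//B3LYP-D3(BJ)/def2-SVP moves the barrier, counted from the reactant at its lowest located minimum, by 0.9 kcal/mol: the two values count as about the same; both barriers are in electronic energy in the gas phase. In the same way, set against B3LYP-D3(BJ)/def2-SVP, M06-2X/def2-TZVP//B3LYP-D3(BJ)/def2-SVP moves the barrier, counted from the reactant at its lowest located minimum, by 0.2 kcal/mol: the two values count as about the same; both barriers are in electronic energy in the gas phase. Likewise, set against B3LYP-D3(BJ)/def2-SVP, ωB97X-D/6-311+G(d,p)//B3LYP-D3(BJ)/def2-SVP moves the barrier, counted from the reactant at its lowest located minimum, by 0.1 kcal/mol: the two values count as about the same; both barriers are in electronic energy in the gas phase.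

What does a continuum around the molecule do to the barrier? Take a polar medium in two models. At B3LYP-D3(BJ)/def2-SVP, in electronic energy, a conductor-like polarizable continuum model of acetonitrile in place of the gas phase moves the barrier, counted from the reactant at its lowest located minimum, by 0.3 kcal/mol: the two values count as about the same. In the same way, at B3LYP-D3(BJ)/def2-SVP, in electronic energy, the SMD (solvation model based on density) continuum model of acetonitrile in place of the gas phase moves the barrier, counted from the reactant at its lowest located minimum, by 0.1 kcal/mol: the two values count as about the same.

The question can be put again for a second medium. At B3LYP-D3(BJ)/def2-SVP, in electronic energy, a conductor-like polarizable continuum model of toluene in place of the gas phase moves the barrier, counted from the reactant at its lowest located minimum, by 0.1 kcal/mol: the two values count as about the same. Likewise, at B3LYP-D3(BJ)/def2-SVP, in electronic energy, the SMD (solvation model based on density) continuum model of toluene in place of the gas phase moves the barrier, counted from the reactant at its lowest located minimum, by 0.0 kcal/mol: the two values count as about the same.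

Where does the step lead, once the saddle point is passed and the three-membered ring stands?

The step has a -25.0 kcal/mol reaction energy in electronic energy between the minima at the two ends of the path at ωB97M-V/def2-TZVP//B3LYP-D3(BJ)/def2-SVP in the gas phase.

It also has a -21.5 kcal/mol reaction energy in electronic energy between the minima at the two ends of the path at B3LYP-D3(BJ)/def2-SVP in the gas phase.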